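Take this reaction, `N/[C:8](O)=[CH:3]\N[C:1](=O)[OH:6]>>N[C:8](O)([OH:6])[CH:3]1N[C:1]1=O`, and read the groups off it for yourself: C8 carries an amino group and a hydroxyl group and is double-bonded to C3, C3 carries one hydrogen and a nitrogen, and that nitrogen is joined to C1, a carbonyl carbon that also bears the hydroxyl group of O6. What changes in this step is this: a carbon-carbon bond forms, a carbon-oxygen bond forms, a carbon-oxygen bond breaks and a carbon-carbon double bond becomes a single bond; the class of this step holds steps that start from one molecule, taken from a public data set and computed anew, that share one pattern of such changes with it. In the steps of one class the same bonds change and the same ones share an atom; the members have at most 10 non-hydrogen atoms. What do you have at the start? One open-chain molecule, with no ring anywhere in it. Which bonds are involved? Begin at C1, the carbonyl carbon: C1-O6 breaks, and C1-C3 forms. Where does O6 go? To C8, where C8-O6 forms, and C8-C3 drops to a single bond. Now count the reacting atoms: at the saddle point, C1, C3, C8 and O6 make up a ring of four atoms. And what do you find in the product? A three-membered ring of C1, C3 and the nitrogen, with C1 as its carbonyl carbon; C3 bears its hydrogen and C8, and C8, outside that ring, bears the amino group and two hydroxyl groups. Measured from the minimum at the reactant end of the path, the two barriers share one level, B3LYP-D3(BJ)/def2-SVP in the gas phase, which also gave geometries and harmonic frequencies; in this class one molecule passes through the saddle point. A barrier with zero-point energy is the electronic barrier plus the change in the energy that vibrations retain at absolute zero. -2.0 kcal/mol: that is the correction of this step, whose barrier is 77.9 kcal/mol in electronic energy and 75.9 kcal/mol with zero-point energy. 120 steps counted for the class: a median correction of -2.5 kcal/mol, four in five between -3.4 kcal/mol and -1.7 kcal/mol; this step's correction lies inside that range. To estimate a further step of this class, take 2.5 kcal/mol off its electronic barrier and expect to be within 0.9 kcal/mol, as for at least four in five counted steps. The rule's answer for this step is 75.4 kcal/mol, the calculated barrier 75.9 kcal/mol; they part by 0.5 kcal/mol: inside the margin.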